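Where does the acid's proton sit at the transition state at which the new carbon-carbon bond forms?

I write the step down as drawn: `o1nc(-c2ccc(cc2)F)c(c1[CH:6]=[O:7])-c1ccc(S(=O)(=O)C)cc1.C1C[N:9]([C:3]2=[CH:4]CCCC2)[C@@H](C1)C(=O)[OH:10]>>S(c1ccc(-c2c([C@@H:6]([C@@H:4]3CCCC/[C:3]3=[N+:9]3\[C@H](C(=O)[O-:10])CCC3)[OH:7])onc2-c2ccc(cc2)F)cc1)(C)(=O)=O`.

The step is an addition of a proline enamine to an aldehyde.

I read the left side. The substrate carries its aldehyde carbon C6, double-bonded to O7, on a five-membered ring with adjacent nitrogen and oxygen. That ring also bears a fluorophenyl group and a phenyl group with a methylsulfonyl group. The cyclohexanone proline enamine has its ring double bond between C3 and C4, with C3 joined to N9, the nitrogen of the proline ring. C4 bears one hydrogen. The carboxylic acid of the proline holds H10 on O10.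

Now the right side. C6-C4 forms. O7-H10 forms. H10-O10 breaks. C3-C4 becomes a single bond. N9-C3 turns into a double bond. C6-O7 becomes single. In the product N9 bears a positive charge, O10 a negative one, and O7 is a hydroxyl oxygen. I commit to that list.

How long are the reacting bonds at the transition state, and which oxygen holds H10 there? The reactant side has H10-O10 of length 0.98 Å at the reactant end of the path. For the two carbons, the optimised structure of the saddle point has a C6-C4 length of 2.03 Å in the transition state. Now H10. O7-H10 at the saddle, 1.53 Å, is longer than H10-O10, 1.02 Å.

The bond orders are of Wiberg's kind, by GFN2-xTB. How far has each bond changed at the transition state? For the new carbon-carbon link and the two bonds at H10, I note a bond order of 0.39 for C6-C4 in the transition state, a bond order of 0.14 for O7-H10 and a bond order of 0.70 for H10-O10. The other three bonds on my list show a bond order of 1.33 for C3-C4, a bond order of 1.37 for N9-C3 and a bond order of 1.46 for C6-O7.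

I turn to the product side, which has C6-C4 measuring 1.57 Å at the path's product end and an O7-H10 distance of 1.00 Å in the path's last minimum.

Now the energy. The measure is gas-phase electronic energy, from the complex of the two partners, except where stated. The coordinates and energies were taken from OrbMol v2, which is a neural network potential.

How high is the climb? The calculation gives a 5.0 kcal/mol barrier. The path started from a single starting conformer.

And where does the step finish? I write down a reaction energy that comes to -7.9 kcal/mol between the minima at either end. The potential imitates ωB97M-V in def2-TZVPD. To match DFT on similar steps, the energy of the saddle point was lowered by three tenths of a kcal/mol.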